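`CS[C:10]1=[C:5](C)[C@@H:9]2[O:7][C:2](=O)[C@@:1]1(F)[CH:6]=[CH:4]2`

Fluorine sits on C1, right next to the carbonyl carbon C2, in `CS[C:10]1=[C:5](C)[C@@H:9]2[O:7][C:2](=O)[C@@:1]1(F)[CH:6]=[CH:4]2`. C9 holds one hydrogen and the ring oxygen O7. C10 bears the methylthio group. C5 bears a methyl group. C4 and C6 share one ring double bond, and C5 and C10 share the other. The ring of C1, C6, C4, C9, C5 and C10 has six atoms. O7 and C2 span C9 and C1 as an ester bridge.

I write the step out: `CS[C:10]1=[C:5](C)[C@@H:9]2[O:7][C:2](=O)[C@@:1]1(F)[CH:6]=[CH:4]2>>O=[C:2]=[O:7].CS[c:10]1[c:1](F)[cH:6][cH:4][cH:9][c:5]1C`. Two bonds break, C1-C2 and C9-O7. Both tie the bridge to the six-membered ring. C2 and O7 leave as carbon dioxide. The six ring carbons stay behind as a benzene ring. As drawn, from left to right, this step is a retro-Diels-Alder loss of carbon dioxide from the bicyclic adduct of a 2-pyrone and an alkyne.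

C1-C2 and C9-O7 are the bonds to watch. The forecaster reasoned that the ring left behind would be set up to become benzene. It expected the drive toward that ring to keep the barrier from climbing further. The forecaster reasoned that stretching C9-O7 would build an electron-poor allylic centre at C9. It argued that the neighbouring alkene would stabilize that centre. Fluorine on C1 should disfavour positive character there, so C1-C2 should lag. The forecaster concluded that C9-O7 would change before C1-C2. The forecaster judged that the transition state would be central, since the benzene ring should be complete only once both bonds were gone. The forecaster pictured two stages through one transition state, first the carbon-oxygen cleavage and then the carbon-carbon cleavage.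

Now I walk the path. The level is B3LYP-D3(BJ)/def2-SVP in the gas phase and the energies are given in electronic energy, unless something else is named; a barrier is counted from the minimum at the reactant end of the path. Charges are IAO charges and bond orders are Wiberg bond orders in the IAO basis.

I keep my eyes on C1-C2 and C9-O7. 4% into the stretch of the path in which the bonds change, the electronic energy at B3LYP-D3(BJ)/def2-SVP in the gas phase stands at 5.0 kcal/mol above the minimum at the reactant end of the path; C1-C2 is 1.58 Å long (bond order 0.83), C9-O7 is 1.60 Å long (0.79).

Where does the transition state lie? The transition state comes at 35% of the stretch of the path in which the bonds change. The blind forecast that the transition state would be central does not hold: the two breaking bonds have made 38% of their change in bond order at the transition state, on average: by that measure (under 40% early, over 60% late) it is early; where it lies on the way, in per cent of the stretch, is another measure.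

How high is that saddle? The calculation gives a barrier of 19.2 kcal/mol in electronic energy above the minimum at the reactant end of the path at ωB97M-V/def2-TZVP//B3LYP-D3(BJ)/def2-SVP in the gas phase. The path itself shows a barrier of 14.0 kcal/mol in electronic energy above the minimum at the reactant end of the path at B3LYP-D3(BJ)/def2-SVP in the gas phase. The blind forecast of 27.0 kcal/mol for the barrier in electronic energy above the minimum at the reactant end of the path at B3LYP-D3(BJ)/def2-SVP in the gas phase lies 13.0 kcal/mol over the calculated value.

Do the two bonds change together or one after the other? The blind forecast that C9-O7 would change before C1-C2 along the path holds: along the path C9-O7 changes before C1-C2. I pin that down with the two bonds in turn. C9-O7 is half changed at 35% of the stretch of the path in which the bonds change, and C1-C2 is half changed at 51% of that stretch.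

And the shape of the path? The blind forecast that the path would run in two stages does not hold: the path has a single stage.

Back to C1-C2 and C9-O7 once more. 99% into the stretch of the path in which the bonds change, the electronic energy at B3LYP-D3(BJ)/def2-SVP in the gas phase stands at 25.7 kcal/mol below the minimum at the reactant end of the path; C1-C2 is 2.37 Å long (bond order 0.07), C9-O7 is 2.38 Å long (0.02).

At 99% of that stretch the path is not yet at its end: the energy there lies 27.1 kcal/mol above the minimum at the product end of the path. The step carries a -52.8 kcal/mol reaction energy in electronic energy between the minima at the two ends of the path at B3LYP-D3(BJ)/def2-SVP in the gas phase.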